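Notes to self on the methoxy swap, written so I can redo the reasoning later. Start with what the forecaster could see, and what not. It had the two drawn structures, the reactant `C[O:7][C@@H:5](O)[C@@H:9](N)[O:2]C` and the product `C[O:7][C@@H:9](N)[C@@H:5](O)[O:2]C`, the list of bonds that change, and the level and medium. It had no energy, no length and no bond order from the calculation.

What the drawing says. C5 and C9 are joined to each other. C5 bears a hydroxyl group and the methoxy oxygen O7. C9 bears an amino group and the methoxy oxygen O2. In the product each methoxy oxygen sits on the other carbon. Two bonds break, C5-O7 and C9-O2. Two bonds form, C5-O2 and C9-O7. The four reacting atoms C5, O7, C9 and O2 make up a ring of four atoms at the transition state.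

Now the forecast, retold. The forecaster reasoned that the two methoxy groups would trade places across the bond between the two carbons in a single cyclic passage. It reasoned that reactant and product are the same skeleton with the oxygens exchanged, so the transition state should be central. From that placement the forecaster expected each oxygen to bridge both carbons. The two contacts at C5 should then be stretched beyond a normal single bond and be alike in length, the guess being the same value for both. On the barrier, the forecaster argued that a four-centre exchange should be costly, since two carbon-oxygen bonds would have to loosen while the new ones would still be weak. It thought that the hydroxyl group on C5 and the amino group on C9 would ease this, since their lone pairs could support positive charge building on the carbons. The forecaster also thought that the methoxy oxygens would bridge through their own lone pairs. Weighing the two sides, it expected a barrier tempered by these groups.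

Geometry comes next, beginning with the end points. The optimised minima have C5-O7 at 1.40 Å at the reactant end of the path and C9-O2 at 1.44 Å. On the other side the new bonds settle with C5-O2 at 1.40 Å at the product end of the path and C9-O7 at 1.42 Å.

At the saddle point I go through C5, taking the forming contact to start with. The optimised structure has C5-O2 at 2.00 Å at the transition state. The forecast of 2.05 Å for C5-O2 was 0.05 Å too long, which counts as a hit. The breaking partner on the same carbon appears with C5-O7 at 1.79 Å. For this bond, the forecast of 2.05 Å for C5-O7 was 0.26 Å too long. The two contacts at C9 complete the ring, with C9-O7 at 1.96 Å and C9-O2 at 2.38 Å. Setting the two breaking bonds side by side, C9-O2 at the transition state, 2.38 Å, is longer than C5-O7, 1.79 Å.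

How far has each bond come? A convention is needed for that: by bond order is meant the Wiberg bond order in the IAO basis, by charge the IAO charge, at B3LYP-D3(BJ)/def2-SVP. For the breaking pair, C9-O2 has made 93% of its change in bond order at the transition state, and C5-O7 has made 53% of its change in bond order. For the forming pair, C5-O2 has made 31% of its change in bond order, and C9-O7 has made 33% of its change in bond order. The calculation also returns a synchronicity of 0.74 at the transition state. Over the whole ring, on average the four forming and breaking bonds stand at 53% of their change in bond order at the transition state. Where the saddle point sits on the path: the blind forecast that the transition state would be central holds: the transition state is central.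

A look at the charges on the two oxygens, each beside its reactant value. O2 goes from O2 with a charge of -0.41 e at the reactant end of the path to O2 with a charge of -0.64 e at the transition state. O7 goes from O7 with a charge of -0.39 e at the reactant end of the path to O7 with a charge of -0.45 e at the transition state.

Energies close the notes, and they need their convention: the level is M06-2X/def2-TZVP//B3LYP-D3(BJ)/def2-SVP in the gas phase and the energies are given in electronic energy, unless something else is named; a barrier is counted from the minimum at the reactant end of the path. The two ends of the path are linked by a reaction energy in electronic energy between the minima at the two ends of the path at M06-2X/def2-TZVP//B3LYP-D3(BJ)/def2-SVP in the gas phase that comes to 0.8 kcal/mol. The climb to the four-membered ring comes out as a barrier of 80.3 kcal/mol in electronic energy above the minimum at the reactant end of the path at M06-2X/def2-TZVP//B3LYP-D3(BJ)/def2-SVP in the gas phase. The blind forecast of 46.0 kcal/mol for the barrier in electronic energy above the minimum at the reactant end of the path at M06-2X/def2-TZVP//B3LYP-D3(BJ)/def2-SVP in the gas phase was 34.3 kcal/mol too low.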